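A first thought on seeing the structures goes to the six-membered ring on the left of the arrow: `CC[C:9]1=[CH:6][C@H:8](C)[O:5][C:4](=O)[CH2:1]1>>CC[C:9](/[CH:6]=[CH:8]/C)=[CH2:1].O=[C:4]=[O:5]`. As drawn, from left to right, this step is a retro-hetero-Diels-Alder loss of carbon dioxide from a 3,6-dihydro-2-pyranone to a diene. Read off the drawing, C1 is a methylene between C9 and the carbonyl carbon C4, C9 bears the ethyl group, and C8 bears a methyl group and the ring oxygen O5. In the step, C1-C4 and C8-O5 break, C1-C9 and C6-C8 rise to double bonds, C9-C6 drops to a single bond, and O5-C4 rises to a double bond in the carbon dioxide.

The forecaster pictured one cyclic passage with no intermediate on the way. The forecaster thought that C8-O5 would be comparatively weak as an allylic secondary carbon-oxygen bond. It expected C1-C4 to behave as an ordinary carbon-carbon bond next to the ester carbonyl. It expected both breaking bonds to be stretched at the top of the climb, with the carbon-oxygen bond the longer one. The forecaster reasoned that carbon dioxide would be exceptionally stable and that the new diene would be conjugated. It reasoned that the trade of two sigma bonds for pi bonds would still leave the electronic energy modestly uphill. The forecaster concluded that the transition state would therefore stand roughly midway between the two ends. The forecaster thought that driving carbon dioxide out of this ring would need substantial heating, and it guessed the height of the barrier from that.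

The optimised structure at the top of the path has a single imaginary frequency of 354i cm-1. The carbon-carbon bond starts from a C1-C4 distance of 1.52 Å at the reactant end of the path and comes to a C1-C4 distance of 1.72 Å at the transition state. The forecast of 2.05 Å for C1-C4 was 0.33 Å too long. For the carbon-oxygen bond, the path opens with a C8-O5 distance of 1.44 Å at the reactant end of the path and arrives at a C8-O5 distance of 2.25 Å at the transition state. The forecast of 2.15 Å for C8-O5 was 0.10 Å too short, which counts as a hit.

By bond order is meant the Wiberg bond order in the IAO basis, by charge the IAO charge, at B3LYP-D3(BJ)/def2-SVP. How far have the bonds travelled by this point? The two ring bonds that break appear as C1-C4 with a bond order of 0.67 at the transition state and C8-O5 with a bond order of 0.24. Among the other bonds stand C1-C9 with a bond order of 1.23, C6-C8 with a bond order of 1.47 and O5-C4 with a bond order of 1.50. Beside them stands C9-C6 with a bond order of 1.41. C1-C4 has covered 31% of the way to its product bond order, and C8-O5 has covered 74% of the way to its product bond order. On average the two breaking bonds stand at 52% of their change in bond order. The blind forecast that the transition state would be central holds: this is a central transition state.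

As for the sequence, at the transition state, C8-O5 is further along than C1-C4, and along the path C8-O5 changes before C1-C4. The path has a single stage, with a synchronicity of 0.59 at the transition state. Of the stretching of the two breaking bonds in the imaginary mode, C1-C4 makes up 50%, and of the stretching of the two breaking bonds in the imaginary mode, C8-O5 makes up 50%. The ring oxygen shows O5 with a charge of -0.34 e at the reactant end of the path and then O5 with a charge of -0.48 e at the transition state.

What remains is the energy of the step. On that subject, energies are given in electronic energy at ωB97M-V/def2-TZVP//B3LYP-D3(BJ)/def2-SVP in the gas phase, unless something else is named, and a barrier is counted from the minimum at the reactant end of the path. The two ends of the path are separated by a reaction energy in electronic energy between the minima at the two ends of the path at ωB97M-V/def2-TZVP//B3LYP-D3(BJ)/def2-SVP in the gas phase that comes to 2.6 kcal/mol. The climb itself comes out as a barrier in electronic energy above the minimum at the reactant end of the path at ωB97M-V/def2-TZVP//B3LYP-D3(BJ)/def2-SVP in the gas phase that comes to 38.4 kcal/mol. The blind forecast of 36.0 kcal/mol for the barrier in electronic energy above the minimum at the reactant end of the path at ωB97M-V/def2-TZVP//B3LYP-D3(BJ)/def2-SVP in the gas phase was 2.4 kcal/mol too low.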